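`N#Cc1cccc(-c2ccc[c:7](-[c:8]3[n:2][o:4][c:9](=O)[o:6]3)c2)c1`

Two linked benzene rings carry everything of interest here: one bears a cyano group, meta to the link, and the other bears, also meta to the link, a ring of five atoms joined through its carbon C8 to the benzene carbon C7: `N#Cc1cccc(-c2ccc[c:7](-[c:8]3[n:2][o:4][c:9](=O)[o:6]3)c2)c1>>N#Cc1cccc(-c2ccc[c:7]([N:2]=[C:8]=[O:6])c2)c1.O=[C:9]=[O:4]`. As drawn, from left to right, this step is a loss of carbon dioxide from a dioxazolone to an isocyanate (the Lossen type).

Go round the five-membered ring from C8. C8 is doubly bonded to N2, N2 is joined to O4, O4 to C9, C9 to O6, and O6 closes back to C8. C9 carries a carbonyl oxygen outside the ring, and C8 carries the benzene ring through C7. N2, O4 and O6 bear nothing outside the ring. On the benzene ring, both carbons next to C7 bear hydrogen, and the other benzene ring stands meta to C7. The cyano group is the same on both sides of the arrow, and none of its bonds changes.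

Three bonds break and one forms. The five-membered ring opens at two places: N2-O4 breaks and C9-O6 breaks. C7-C8 breaks as well, and C7-N2 forms, so the benzene ring ends up on nitrogen in place of carbon. C8-O6 rises to a double bond, and O4-C9 rises to a double bond. The new isocyanate group hangs on C7 through N2, with C8 between N2 and O6, while C9 departs with O4 and its carbonyl oxygen as carbon dioxide.

On geometries from B3LYP-D3(BJ)/def2-SVP throughout: electronic energies in the gas phase, with barriers from the reactant at its lowest located minimum. At M06-2X/def2-TZVP this step's barrier is 49.8 kcal/mol, at ωB97M-V/def2-TZVP 45.0 kcal/mol: a move by -4.8 kcal/mol. For that change the class's median is -4.2 kcal/mol over 132 steps computed alike; eight of ten lie between -4.8 kcal/mol and -3.6 kcal/mol; this step lies at the lower edge of that span. For a next step of this class computed alike: add the class's median to the barrier at M06-2X/def2-TZVP and allow for 0.6 kcal/mol: so near the sum came to the barrier at ωB97M-V/def2-TZVP in eight of ten or more of these steps. For this step too the sum came within the allowance: 45.6 kcal/mol, 0.6 kcal/mol from its barrier at ωB97M-V/def2-TZVP.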